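Notes on this step, for later use. At the reactant end of the path stands `CN(C)C(=O)[C@@H]1C=CCO1`; with the reacting atoms labelled it is `CN(C)C(=O)[C@H:5]1O[CH2:4][CH:2]=[CH:3]1`. The reactant holds a ring of five atoms. Going round it: C5, the ring oxygen, C4, C2, C3, and back to C5. C5 carries the dimethylamide group and the hydrogen H5. C4 is a methylene carbon, and H4 is one of its two hydrogens. C3 and C2 share the one double bond of the ring, with C3 bonded to C5 and C2 bonded to C4. So the carbons that lose a hydrogen, C5 and C4, are linked through the ring oxygen by one route and through C3 and C2 by the other.

The other side of the arrow holds `CN(C)C(=O)c1ccco1` and `[H][H]`. The step drawn here, read from left to right, is a loss of dihydrogen from a five-membered ring (a 1,4-elimination across the ring).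

Reading the two drawings against each other gives the list of changes. H5-C5 breaks and C4-H4 breaks, and H5 and H4 end up in one molecule: H5-H4 forms. In the ring, C5-C3 rises to a double bond, C2-C4 rises to a double bond, and C3-C2 drops to a single bond. The dimethylamide group stays on C5, and the ring oxygen stays bonded to C5 and C4. That makes six bond changes to keep track of in this step.

Open questions for the walk along the path. Where does the transition state lie? How high is it? And do H5-C5 and C4-H4 change together, or one after the other?

For everything below, energies are given in electronic energy at B3LYP-D3(BJ)/def2-SVP in the gas phase, unless something else is named, and a barrier is counted from the minimum at the reactant end of the path. Also, the bond orders are of Wiberg's kind, in the IAO basis.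

Now along the path. The atoms to watch are H5, H4 and the two carbons holding them. That means three distances, H5-H4, H5-C5 and C4-H4, each with its bond order. Here is a first look at these three bonds. 5% into the stretch of the path in which the bonds change, the electronic energy at B3LYP-D3(BJ)/def2-SVP in the gas phase stands at 25.1 kcal/mol above the minimum at the reactant end of the path; H5-H4 is 1.60 Å long (bond order 0.05), H5-C5 is 1.20 Å long (0.83), C4-H4 is 1.18 Å long (0.86).

Next to look at is the top of the climb. Where along the stretch does the transition state lie? The transition state comes at 37% of the stretch of the path in which the bonds change, and judged by how far the bond changes have come, the transition state is central. And how high is it? The calculation gives a barrier in electronic energy above the minimum at the reactant end of the path at B3LYP-D3(BJ)/def2-SVP in the gas phase that comes to 49.6 kcal/mol. Beside that stands a barrier in electronic energy above the minimum at the reactant end of the path at ωB97M-V/def2-TZVP//B3LYP-D3(BJ)/def2-SVP in the gas phase that comes to 52.9 kcal/mol.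

Now back to H5, H4 and their two carbons at the saddle point, with the same three distances and bond orders to read again. 37% into the stretch of the path in which the bonds change, the electronic energy at B3LYP-D3(BJ)/def2-SVP in the gas phase stands at 49.6 kcal/mol above the minimum at the reactant end of the path; H5-H4 is 1.07 Å long (bond order 0.41), H5-C5 is 1.51 Å long (0.45), C4-H4 is 1.49 Å long (0.48). At 37% of that stretch the path is not yet at its end: the energy there lies 39.9 kcal/mol above the minimum at the product end of the path. The step has a reaction energy in electronic energy between the minima at the two ends of the path at B3LYP-D3(BJ)/def2-SVP in the gas phase that comes to 9.7 kcal/mol.

Do H5-C5 and C4-H4 change together along the path, or one after the other? Along the path H5-C5 and C4-H4 change together. H5-C5 and C4-H4 are about equally far along at the transition state. Where does each of the two reach its midpoint? H5-C5 is half changed at 37% of the stretch of the path in which the bonds change, and C4-H4 is half changed at 38% of that stretch. And what shape does the whole path have? The path runs in one stage.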